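Which bonds change in the step `Fc1ccccc1/[CH:4]=[S+:2]/[O-:5].CS[CH:6]=[CH2:9]>>CS[C@H:6]1[C@H:4](c2ccccc2F)[S:2][O:5][CH2:9]1`, and how high is its barrier?

In `[O-:5]/[S+:2]=[CH:4]/c1ccccc1F`, C4 carries one hydrogen and an ortho-fluorophenyl group and is double-bonded to S2. S2 carries a formal positive charge and is bonded to O5, which carries a formal negative charge. The reacting end of this partner is thus a chain of three atoms, C4, S2 and O5, with the aryl ring on its carbon end and the oxygen at its other end. In `[CH2:9]=[CH:6]SC`, the double bond joins C6 and C9. C6 carries one hydrogen and a methylthio group, whose sulfur is bonded directly to C6, and C9 is a methylene end with two hydrogens. Three atoms from one partner and two from the other make five, and the product `CS[C@@H:6]1[CH2:9][O:5][S:2][C@H:4]1c1ccccc1F` holds a saturated ring of five members, running S2, O5, C9, C6, C4 and back to S2.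

The drawn product settles which end goes to which: C4 is joined to C6, the carbon with the methylthio group, and O5 is joined to C9, the methylene end. The carbon bearing the aryl ring and the carbon bearing the methylthio group therefore stand next to each other in the ring. Hence two bonds form, C4-C6 and O5-C9. C4-S2 drops to a single bond, and C6-C9 drops to a single bond. S2 and O5 carry no formal charge in the product, and both substituents stay on the carbons that held them in the partners. At the transition state the reacting atoms form a ring of five atoms, and its shape is exo. What remains is the height of the barrier.

Each number in a solvent rests on single points at the gas-phase geometries, in electronic energy at B3LYP-D3(BJ)/def2-SVP, and is set against the gas phase; the barrier is counted from the complex of the two partners; up to 0.5 kcal/mol counts as about the same. For this step the calculation gives a barrier of 21.9 kcal/mol in the gas phase. For acetonitrile, the conductor-like model raises the barrier by 0.9 kcal/mol; SMD raises it by 0.2 kcal/mol: the second counts as about the same as in the gas phase. For toluene, the conductor-like model raises the barrier by 0.5 kcal/mol; SMD lowers it by 0.2 kcal/mol: both count as about the same as in the gas phase. Acetonitrile and toluene leave the barrier about where the other does, 0.4 kcal/mol apart, both in the conductor-like model. By charge is meant the IAO charge. The labelled atoms are C4 with its aryl ring, S2, O5, and C6 and C9 of the vinyl group; at them the bonds C4-C6 and O5-C9 form, and C4-S2 and C6-C9 drop to a single bond. At the transition state the labelled atoms bear 0.60 e less charge, signs aside, than at the reactant end of the path. Of every 100 steps computed alike whose labelled atoms bear over 0.10 e less charge, signs aside, at the transition state, acetonitrile in the conductor-like model lowers the barrier in 31, leaves it about the same in 35 and raises it in 34: this step is one of the 34 with the higher barrier; in SMD acetonitrile leaves this step's barrier about the same. A basis as small as def2-SVP describes oxidised sulfur poorly. B3LYP-D3(BJ)/def2-SVP puts this step's gas-phase barrier too low: on the same geometries ωB97M-V/def2-TZVP gives 29.3 kcal/mol.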